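Looking at `[CH2:3]=[CH:7]/[CH:6]=[CH:2]/F` and `O=C/[CH:9]=[CH:8]/Cl`, the forecaster thought at once of a cycloaddition in which the four-carbon chain adds across the carbon-carbon double bond of the other molecule. As drawn, C3-C8 forms and C2-C9 forms, so a ring of six carbons closes. C2 bears the fluorine, C3 is the bare methylene end, C8 bears the chlorine and C9 bears the aldehyde group.

The forecaster reasoned that the aldehyde group would pull electron density out of the double bond and leave C8 as its electron-poor end. It reasoned that the fluorine would make C3 the more nucleophilic end of the chain. The bond joining those two carbons was therefore expected to be the tighter one at the saddle point. The forecaster thought that the other new bond would join two substituted carbons with a weaker orbital match, so it should stay the longer of the two. For the barrier, the forecaster argued that the aldehyde group would still help in the exo arrangement, but that the chlorine would push the value up a little. The forecaster pictured the two new bonds as roughly midway between the starting molecules and the ring, so it guessed a central transition state.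

Now to the calculation. To fix names, partner A is `[CH2:3]=[CH:7]/[CH:6]=[CH:2]/F`, which bears C2, C3, C6 and C7, and partner B is `O=C/[CH:9]=[CH:8]/Cl`, which bears C8 and C9. The reacting atoms form a ring of six atoms at the saddle point, in the exo arrangement, and the optimised structure has C3-C8 at 2.06 Å at the transition state. The forecast of 2.15 Å for C3-C8 came out 0.09 Å too long, which counts as a hit. The other new contact appears as C2-C9 at 2.52 Å. For this bond, the forecast of 2.45 Å for C2-C9 came out 0.07 Å too short, which counts as a hit. The motion across the saddle point belongs to a single imaginary frequency of 453i cm-1, and of the stretching of the two forming bonds in the imaginary mode, C3-C8 makes up 80%.

A word on conventions for the electron counts: the bond orders are of Wiberg's kind, in the IAO basis and the charges are IAO charges, at B3LYP-D3(BJ)/def2-SVP. By that measure C3-C8 stands at 45% of its change in bond order at the transition state, while C2-C9 stands at 23% of its change in bond order. Electrons have moved between the two molecules as well: partner A has given up 0.17 e of charge at the transition state.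

Next comes the height of the climb, and here unless something else is named, an energy here is an electronic energy at ωB97M-V/def2-TZVP on geometries from B3LYP-D3(BJ)/def2-SVP in the gas phase, and a barrier is counted from the separated molecules. Splitting the climb into its parts at the level of the geometry, the 17.5 kcal/mol of electronic energy to distort partner A, the 12.9 kcal/mol of electronic energy to distort partner B and the electronic interaction energy of -19.6 kcal/mol between them add up to the barrier of 10.8 kcal/mol in electronic energy above the separated molecules at B3LYP-D3(BJ)/def2-SVP in the gas phase. With the energy recomputed on that geometry, the computed result is an 18.1 kcal/mol barrier in electronic energy above the separated molecules at ωB97M-V/def2-TZVP//B3LYP-D3(BJ)/def2-SVP in the gas phase. The blind forecast of 20.0 kcal/mol for the barrier in electronic energy above the separated molecules at ωB97M-V/def2-TZVP//B3LYP-D3(BJ)/def2-SVP in the gas phase came out 1.9 kcal/mol too high, which counts as a hit. The ring product lies at a reaction energy in electronic energy between the separate, relaxed molecules of the two sides at ωB97M-V/def2-TZVP//B3LYP-D3(BJ)/def2-SVP in the gas phase that comes to -46.5 kcal/mol.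

What remains is where the saddle point sits along the way, and on average the two forming bonds stand at 34% of their change in bond order at the transition state. As to that position, the blind forecast that the transition state would be central does not hold: this is an early transition state.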